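I read the groups off the drawing: `C[C:8]#[N+:6][N-:7][C:3](OC(F)(F)F)=[CH2:2]>>C[C:8]1=[N:6][N:7]=[C:3](OC(F)(F)F)[CH2:2]1`. A methyl group sits on C8. C8 is bonded to N6 by a triple bond, and N6 carries the formal plus charge. N7 carries the formal minus charge. N7 is bonded to C3. C3 bears the trifluoromethoxy group through its oxygen, and C3 is doubly bonded to C2, a methylene end. So the chain runs C8, N6, N7, C3, C2, with the methyl group at one terminus and the methylene end at the other.

As drawn, from left to right, this step is a 1,5-electrocyclisation of an N-vinyl nitrile imine.

On the right I see a ring. It has five atoms. Now I go through the bonds one by one. One bond forms: C8-C2, and that closes the ring. N7-C3 rises to a double bond. C3-C2 drops to a single bond. C8-N6 is drawn triple on the left and double on the right. N7-N6 is drawn single on both sides. The trifluoromethoxy group stays on C3, and the methyl group stays on C8. That settles the bookkeeping. What stays open is the path itself, and I take it from the reactant end to the product end.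

Two conventions come in now. Energies are given in electronic energy at B3LYP-D3(BJ)/def2-SVP in the gas phase, unless something else is named, and a barrier is counted from the minimum at the reactant end of the path. Also, by bond order is meant the Wiberg bond order in the IAO basis, by charge the IAO charge. The bond to watch is C8-C2, between the carbon that bears the methyl group and the methylene carbon. At 24% of the stretch of the path in which the bonds change the electronic energy at B3LYP-D3(BJ)/def2-SVP in the gas phase is 17.2 kcal/mol above the minimum at the reactant end of the path, with C8-C2 at 2.48 Å (bond order 0.27).

Where does the transition state lie? The transition state comes at 29% of the stretch of the path in which the bonds change. How far has the bond change come at that saddle point? Judged by how far the bond change has come at the transition state, 26% (under 40% early, over 60% late), the transition state is early; the per cent of the stretch says where it lies on the way, which is another measure. How high is the barrier? The calculation gives a barrier in electronic energy above the minimum at the reactant end of the path at B3LYP-D3(BJ)/def2-SVP in the gas phase that comes to 17.4 kcal/mol. Beside it stands a barrier in electronic energy above the minimum at the reactant end of the path at ωB97M-V/def2-TZVP//B3LYP-D3(BJ)/def2-SVP in the gas phase that comes to 15.3 kcal/mol. The path has a single stage.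

I return to C8-C2. Where does this bond stand at the middle of its change? C8-C2 is half changed at 47% of the stretch of the path in which the bonds change. I look at C8 and C2 once more. At 51% of the stretch of the path in which the bonds change the electronic energy at B3LYP-D3(BJ)/def2-SVP in the gas phase is 12.0 kcal/mol above the minimum at the reactant end of the path, with C8-C2 at 2.19 Å (bond order 0.59).

At 51% of that stretch the path is not yet at its end: the energy there lies 50.6 kcal/mol above the minimum at the product end of the path. For the step as a whole I write down a reaction energy in electronic energy between the minima at the two ends of the path at B3LYP-D3(BJ)/def2-SVP in the gas phase that comes to -38.6 kcal/mol. With the geometries unchanged, a better level, ωB97M-V/def2-TZVP, gives this step a reaction energy of -48.9 kcal/mol.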